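In `CC(=O)O[C@@H:3]1[CH2:7][C:5](C(F)(F)F)=[N:2]1>>CC(=O)O/[CH:3]=[N:2]\[C:5](C(F)(F)F)=[CH2:7]`, a trifluoromethyl group sits on C5 and an acetoxy group on C3, which also bears one hydrogen and is a stereocentre as drawn. C7, the ring atom joined to both of these carbons, is a methylene carbon and carries no substituent. The reactant is a cyclic imine: a four-membered ring of three carbons and one nitrogen. Within this ring, N2 is singly bonded to C3 and doubly bonded to C5. The ring opens as C7-C3 breaks, and this is the one bond that the drawn reaction cuts. N2-C3 rises to a double bond, C5-N2 drops to a single bond, and C7-C5 rises to a double bond. The product is an open chain with two new double bonds, one on each side of N2. C7 is now a methylene end on the new carbon-carbon double bond, and C3 is the carbon of the new carbon-nitrogen double bond, drawn with its acetoxy group on the same side as C5. Of this reaction's class 40 reactions are computed by us and summarised on a card (the numbers of one class's reactions, counted together); each is, as drawn, a four-electron ring opening of a 1-azetine; all of them start from a 1-azetine with a trifluoromethyl group at position 2 and a group at position 4; where a reaction has more than one path, the card counts the one that forms the new carbon-nitrogen double bond in the (Z) form. Electronic energies throughout, at ωB97M-V/def2-TZVP//B3LYP-D3(BJ)/def2-SVP in the gas phase; barriers are measured from the minimum at the reactant end of the path. The card's barriers: median 39.2 kcal/mol; eight in ten from 36.0 kcal/mol to 41.2 kcal/mol. The card's test on itself: each member is left out in turn and given the median of the others; the mean absolute error is 1.6 kcal/mol, and 72% of the estimates lie within two kcal/mol. Without this reaction in the count the card's median, its estimate, is 39.2 kcal/mol. This reaction's calculated barrier is 43.4 kcal/mol. This barrier lies over the upper end of the span in which eight of ten of the card's barriers lie. The estimate is 4.2 kcal/mol too low; this miss is larger than the card's mean error, 1.6 kcal/mol. At the saddle point, for C7-C3 eight of ten of the card's reactions have 2.13 Å to 2.16 Å, the card estimates 2.15 Å, and the calculation gives 2.13 Å.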